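`C[SiH:9](C)[CH2:4][C:1](C1CCCC1)=[O:3]>>C[SiH:9](C)[O:3][C:1](C1CCCC1)=[CH2:4]`

`C[SiH:9](C)[CH2:4][CH:1]=[O:3]>>C[SiH:9](C)[O:3][CH:1]=[CH2:4]`

As drawn, from left to right, either reaction is a 1,3-shift of a silyl group from carbon to oxygen.

Note to self: the single change between the two structures is the group on C1, a cyclopentyl ring in the cyclopentyl member and a plain hydrogen in the hydrogen member. Everything else in the drawings is shared. The cyclopentyl member starts from a ketone, the hydrogen member from an aldehyde. In both, the carbonyl carbon C1 carries O3 as its double-bonded oxygen and is joined to the methylene carbon C4, and C4 holds a dimethylsilyl group through Si9. Si9 also has its own hydrogen and two methyl groups, which stay put. The bond changes are the same in both: Si9-O3 forms and Si9-C4 breaks. C1-O3 drops to a single bond, and C4-C1 rises to a double bond. The changed group stands on C1, which keeps both of those neighbours; C1 is next to O3 and C4, the atoms that trade Si9. The ring is saturated, has five carbons, and is attached through one of them. Each product is a silyl enol ether: O3 now links Si9 to C1, and C4 is a terminal methylene end.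

Either member's barrier starts from the reactant at its lowest located minimum; the numbers compared are barriers at B3LYP-D3(BJ)/def2-SVP in the gas phase; one set of geometries, from B3LYP-D3(BJ)/def2-SVP, serves both kinds of energy, and the harmonic frequencies come from there too; gaps of 1.0 kcal/mol or less are left uncalled; 298.15 K and 1 atm, ideal gas, are the conditions of the free energies.

The cyclopentyl member comes to a barrier of 33.7 kcal/mol in electronic energy, the hydrogen member to one of 35.0 kcal/mol: the two lie 1.3 kcal/mol apart, and the cyclopentyl member has the lower barrier.

The barriers in free energy are 34.0 kcal/mol for the cyclopentyl member and 35.3 kcal/mol for the hydrogen member, a gap of 1.3 kcal/mol with the cyclopentyl member as the lower.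

The cyclopentyl member's barrier moves by +0.3 kcal/mol from electronic energy to free energy, the hydrogen member's by +0.3 kcal/mol; the gap, the hydrogen member's barrier less the cyclopentyl member's, stays at +1.3 kcal/mol: unchanged to the tenth.

Taking the counted pairs of the class together, 196 pairs of 185 reactions, a gap moves by 0.5 kcal/mol in the median where a barrier moves by 0.4 kcal/mol (sizes alone), and by 0.9 kcal/mol or less in eight pairs of ten; the order that is called in electronic energy, in 127 pairs, stands in free energy in 105, is turned round in none and is too close to call in 22; this pair is among those counted.

If a further pair of this class is in question, take the gap in electronic energy as the estimate of the gap in free energy, usually to within 0.9 kcal/mol; the barriers themselves move no further in this class: 0.4 kcal/mol in the median against 0.5 kcal/mol; the 0.9 kcal/mol comes from the spread of the gaps' moves and says nothing of the error of the harmonic treatment.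

Worked on this pair: a move of 0.0 kcal/mol, within the allowance of 0.9 kcal/mol; the order of the two holds, with the cyclopentyl member the lower in electronic energy as in free energy.

How often such an estimate holds was counted on some computed cases of the class; for further cases it may hold less often.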